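How high is the barrier when one aromatic ring turns against the other in these two molecules? The answer starts from the drawings.

The first is `[n:7]1[c:1]([c:5](oc1C(C)(C)C)C(=O)N1CCN(CC1)c1cccc(Cl)c1)-[c:3]1[c:2](ccc[cH:6]1)[F:4]`, case A. Its core is an oxazole ring, with a tert-butyl group on the carbon between the ring oxygen and N7. The benzene ring hangs from C1 through the bond C3-C1.

The second is `O(C(=[O:12])[c:10]1sc(-c2ccncc2)[n:13][c:11]1-[c:15]1[cH:8]cc(c[c:14]1Cl)OC)CC`, case B. Its core is a thiazole ring, with a pyridine ring on the carbon between the ring sulfur and N13. An ethyl ester sits on this core, with O12 as its carbonyl oxygen.

Each shows the passage of two linked aromatic rings through a common plane. Alike in both is the moving bond, which joins a benzene carbon to a carbon of a five-membered ring holding a nitrogen. What differs there is the halogen on the benzene ring, and the second heteroatom of the core: oxygen in case A, sulfur in case B. Energies and structures were produced by OrbMol v2, which is a neural network potential.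

Case A comes first. Of the four atoms beside the axis of case A, C2 bears a fluorine, C6 bears a hydrogen, C5 bears an acyl carbon and N7 is bare. In the flat form of case A C2 lines up with N7, and C6 with C5. At the transition state the twist about C3-C1 of case A comes to 2°; it is about 50° in the first minimum and about 45° in the second minimum. Where C2 of case A passes N7, F4···N7 closes to 2.65 Å in the transition structure.

Case B has the same arrangement under other labels. Around C11-C15 of case B, C14 bears a chlorine, C8 bears a hydrogen, C10 bears an acyl carbon and N13 is bare. Going through the plane brings C10 of case B past C8 and N13 past C14. At the transition state the twist of one ring against the other of case B comes to 3°; it is about 65° in the first minimum and about 70° in the second minimum. Where C10 of case B passes C8, O12···H8 closes to 1.96 Å at the saddle.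

Now the energies. Energies are gas-phase electronic energy, counted from the starting form. The calculation yields a climb of 2.9 kcal/mol to the saddle point for case A and a barrier of 9.4 kcal/mol for case B. Each barrier comes from one starting conformer only. Each rotation ends in a form drawn like its start. The end of case A lies at 0.9 kcal/mol against the start, which counts as level. The end of case B lies at 0.1 kcal/mol against the start, which counts as level. A single way over the top was found for each molecule, and others may exist. Set side by side, the results read as follows. From case A to case B the barrier goes up by 6.5 kcal/mol. A further remark belongs to the pair. These are different molecules, so a gap in barrier need not come from the axis alone. A last word on the method. The potential was fitted to ωB97M-V in def2-TZVPD.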